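Let us stand at the reactant end of the path, with the open chain on the board, and write the step out in full: `F[C:4](COC/[CH:7]=[CH:2]/[CH:9]=[CH2:5])=[CH2:8]>>F[C@:4]12COC[C@@H:7]1[CH:2]=[CH:9][CH2:5][CH2:8]2`. As drawn, from left to right, this step is an intramolecular Diels-Alder reaction.

Now we read the left side slowly. C4 carries the fluorine and is doubly bonded to the methylene end C8. From C4 a tether runs through a methylene group, an oxygen and a second methylene group to C7. C7 is doubly bonded to C2, C2 is singly bonded to C9, and C9 is doubly bonded to the methylene end C5.

Then the right side. Two new bonds stand there: C5-C8 forms, and C7-C4 forms. The drawing also moves the double bonds: C9-C2 rises to a double bond, while C5-C9, C2-C7 and C8-C4 each drop to a single bond. The product as drawn has a six-membered ring fused to a five-membered ring, and the five-membered ring holds the oxygen. C4, which keeps the fluorine, is one of the two fusion atoms, and C7 is the other.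

Two things stand open for us as we walk along the path: where its transition state lies, and how the two new bonds share out their change. Two conventions go on the board now. The bond orders are of Wiberg's kind, in the IAO basis. Also, energies are given in electronic energy at B3LYP-D3(BJ)/def2-SVP in the gas phase and a barrier is counted from the minimum at the reactant end of the path, unless something else is named.

Let us read off C5 and C8, then C7 and C4. The point at 1% of the stretch of the path in which the bonds change has an electronic energy at B3LYP-D3(BJ)/def2-SVP in the gas phase of 9.3 kcal/mol above the minimum at the reactant end of the path, with 2.80 Å for C5-C8 (bond order 0.05), 2.62 Å for C7-C4 (0.05).

Where does the transition state lie? The transition state is reached at 45% of the stretch of the path in which the bonds change. The climb to this saddle point comes to a barrier of 19.3 kcal/mol at B3LYP-D3(BJ)/def2-SVP in the gas phase, in electronic energy, above the minimum at the reactant end of the path. Right beside it we write a barrier of 23.0 kcal/mol at ωB97M-V/def2-TZVP//B3LYP-D3(BJ)/def2-SVP in the gas phase, in electronic energy, above the minimum at the reactant end of the path. The two rings meet at C7-C4, and the ring fusion at the saddle point is trans: the two atoms on C7 and C4 that lie in neither ring stand on opposite sides of that bond.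

How far have the two forming bonds come at this saddle point? The two forming bonds have made 35% of their change in bond order at the transition state, on average: by that measure (under 40% early, over 60% late) it is early; where it lies on the way, in per cent of the stretch, is another measure.

Do C5-C8 and C7-C4 change together or one after the other? Along the path C5-C8 and C7-C4 change together. Along the path the bonds change in one stage. We can put a mark on each new bond: C5-C8 has made half of its change by 53% of the stretch of the path in which the bonds change, and C7-C4 has made half of its change by 57% of that stretch.

We look again at C5 and C8, then at C7 and C4, past the saddle point. The point at 73% of the stretch of the path in which the bonds change has an electronic energy at B3LYP-D3(BJ)/def2-SVP in the gas phase of 3.8 kcal/mol above the minimum at the reactant end of the path, with 1.94 Å for C5-C8 (bond order 0.81), 1.92 Å for C7-C4 (0.70).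

The path goes on beyond the point at 73% of that stretch: the energy there is still 41.6 kcal/mol above the minimum at the product end of the path. Over the whole path we have a -37.8 kcal/mol reaction energy at B3LYP-D3(BJ)/def2-SVP in the gas phase, in electronic energy, between the minima at the two ends of the path.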